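`CC(=O)c1cc[n:6]cc1.C[CH:3](C)[Br:9]`

Notes on this step, structures first. N6 is the ring nitrogen of the azine, and the ring carbon opposite it bears an acetyl group. C3 carries two methyl groups, one hydrogen and Br9. Neither N6 nor C3 has a formal charge as drawn. The whole step: `CC(=O)c1cc[n:6]cc1.C[CH:3](C)[Br:9]>>CC(=O)c1cc[n+:6]([CH:3](C)C)cc1.[Br-:9]`. The step drawn here, read from left to right, is a Menshutkin-type alkylation of an azine at nitrogen by an alkyl halide. Reading the two sides against each other, N6-C3 forms and C3-Br9 breaks. The right side has a formal positive charge on N6 and a free bromide. Two neutral molecules go in, and two ions come out.

What would one expect from the structures alone? The forecaster pictured a backside attack of N6 on C3 with bromide departing. It reasoned that the two methyl groups on C3 would obstruct that approach and push the barrier up. The forecaster argued that the acetyl group would draw electron density out of the ring and leave N6 a weaker nucleophile. The forecaster concluded that a secondary carbon and a deactivated nitrogen should give a raised barrier. The forecaster reasoned that the same two features would weaken the driving force. It reasoned that separating charge would cost energy that the continuum would repay only in part. The forecaster concluded that the step should be mildly downhill.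

Before any number, the convention: energies are given in electronic energy at ωB97M-V/def2-TZVP//B3LYP-D3(BJ)/ma-def2-SVP (with p functions on hydrogen) in a conductor-like polarizable continuum model of acetonitrile, unless something else is named, and a barrier is counted from the separated molecules; the geometries were optimised in that medium too. For this saddle point the calculation finds an 18.4 kcal/mol barrier in electronic energy above the separated molecules at ωB97M-V/def2-TZVP//B3LYP-D3(BJ)/ma-def2-SVP (with p functions on hydrogen) in a conductor-like polarizable continuum model of acetonitrile. The blind forecast of 27.0 kcal/mol for the barrier in electronic energy above the separated molecules at ωB97M-V/def2-TZVP//B3LYP-D3(BJ)/ma-def2-SVP (with p functions on hydrogen) in a conductor-like polarizable continuum model of acetonitrile was 8.6 kcal/mol too high.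

That figure depends on where the count starts. The two partners also form a complex at the reactant end of the path, and this minimum is a starting point of its own. The same saddle point then carries a 22.5 kcal/mol barrier in electronic energy above the complex of the two partners at ωB97M-V/def2-TZVP//B3LYP-D3(BJ)/ma-def2-SVP (with p functions on hydrogen) in a conductor-like polarizable continuum model of acetonitrile. One more comparison of the two zeros belongs here, on the method used for the geometries. Counted from the complex of the two partners the barrier in electronic energy at B3LYP-D3(BJ)/ma-def2-SVP (with p functions on hydrogen) in a conductor-like polarizable continuum model of acetonitrile is 5.0 kcal/mol higher than counted from the separated molecules. Keep basis-set superposition in mind: with a double-zeta basis, partners that sit close use each other's basis functions, so the complex and the saddle point both come out a few kcal/mol too low relative to the separated molecules.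

Now keep the structures fixed and change only the method for the energy. On the geometries optimised at B3LYP-D3(BJ)/ma-def2-SVP (with p functions on hydrogen), the saddle point's and those of the minima on both sides, the barrier in electronic energy above the separated molecules in a conductor-like polarizable continuum model of acetonitrile comes to 12.3 kcal/mol at B3LYP-D3(BJ)/ma-def2-SVP (with p functions on hydrogen), 17.6 kcal/mol at PBE0-D3(BJ)/def2-TZVP, 18.3 kcal/mol at ωB97X-D/def2-TZVP and 18.4 kcal/mol at ωB97M-V/def2-TZVP.

Last, where the step leads. The step closes with a -17.1 kcal/mol reaction energy in electronic energy between the minima at the two ends of the path at ωB97M-V/def2-TZVP//B3LYP-D3(BJ)/ma-def2-SVP (with p functions on hydrogen) in a conductor-like polarizable continuum model of acetonitrile. The same two minima give a -20.4 kcal/mol reaction energy in electronic energy between the minima at the two ends of the path at B3LYP-D3(BJ)/ma-def2-SVP (with p functions on hydrogen) in a conductor-like polarizable continuum model of acetonitrile. The separate molecules give a -15.5 kcal/mol reaction energy in electronic energy between the separate, relaxed molecules of the two sides at ωB97M-V/def2-TZVP//B3LYP-D3(BJ)/ma-def2-SVP (with p functions on hydrogen) in a conductor-like polarizable continuum model of acetonitrile. The blind forecast of -5.0 kcal/mol for the reaction energy in electronic energy between the separate, relaxed molecules of the two sides at ωB97M-V/def2-TZVP//B3LYP-D3(BJ)/ma-def2-SVP (with p functions on hydrogen) in a conductor-like polarizable continuum model of acetonitrile was 10.5 kcal/mol too high.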